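A: Read the reactant `C[C:2]1=[C:4](O)C[C@@H:7](O)[C:3]1=O` as drawn. It is a five-membered ring. C2 bears a methyl group and is doubly bonded to C4, which bears a hydroxyl group. C3 is the carbonyl carbon, joined to C2 on one side and to C7 on the other. C7 carries the second hydroxyl group, and one methylene links it to C4.

B: And the product?

A: The product is `C[C:2](=[C:3]=O)[C@@:4]1(O)C[C@H:7]1O`. C7-C3 breaks and C7-C4 forms. C7, C4 and the methylene then make a three-membered ring with both hydroxyl groups on it. C3 stays on C2 alone and becomes the central carbon of a ketene. C3-C2 rises to a double bond, and C4-C2 drops to a single bond.

B: So the reacting atoms are C2, C3, C4 and C7, a ring of four at the saddle point. What would one expect from the structures alone?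

A: The forecaster reasoned that the reactant has a conjugated enol-ketone unit in a comfortable ring. It reasoned that the product pays for a small ring, for lost conjugation and for a ketene. It therefore expected a very costly step, and it expected a late transition state that would look like the product.

B: And the sequence?

A: The forecaster thought that C7 must loosen from C3 before it could swing over to C4. It expected C7-C3 to change ahead of C7-C4, and it expected a path in one stage with no plateau.

B: Then let us walk the path. Conventions before anything else.

A: For the energies, unless something else is named, an energy here is an electronic energy at B3LYP-D3(BJ)/def2-SVP in the gas phase, and a barrier is counted from the minimum at the reactant end of the path. For the bonds, by bond order is meant the Wiberg bond order in the IAO basis.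

B: Where do C7, C3 and C4 stand at the start of the stretch?

A: In the calculation, at 1% of the stretch of the path in which the bonds change the electronic energy at B3LYP-D3(BJ)/def2-SVP in the gas phase is 44.5 kcal/mol above the minimum at the reactant end of the path, with C7-C4 at 2.13 Å (bond order 0.05), C7-C3 at 1.62 Å (0.88).

B: Now the top. How high is it?

A: The path's own summit is a 73.8 kcal/mol barrier in electronic energy above the minimum at the reactant end of the path at B3LYP-D3(BJ)/def2-SVP in the gas phase. A single-point energy on the same geometry leaves a 77.4 kcal/mol barrier in electronic energy above the minimum at the reactant end of the path at ωB97M-V/def2-TZVP//B3LYP-D3(BJ)/def2-SVP in the gas phase.

B: That speaks to the number the forecaster gave.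

A: On the height, the blind forecast of 50.0 kcal/mol for the barrier in electronic energy above the minimum at the reactant end of the path at B3LYP-D3(BJ)/def2-SVP in the gas phase was 23.8 kcal/mol too low.

B: Where on the stretch does the summit sit?

A: By the computed path, the transition state comes at 47% of the stretch of the path in which the bonds change. The blind forecast that the transition state would be late does not hold: judged by how far the bond changes have come, the transition state is central.

B: Look beyond the summit, at the closing small ring and the departing ketene carbon.

A: There, at 76% of the stretch of the path in which the bonds change the electronic energy at B3LYP-D3(BJ)/def2-SVP in the gas phase is 66.0 kcal/mol above the minimum at the reactant end of the path, with C7-C4 at 1.78 Å (bond order 0.69), C7-C3 at 2.51 Å (0.08).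

B: Does anything interrupt the way between the two ends?

A: As to the shape of the path, the blind forecast that the path would run in one stage holds: the path has a single stage.

B: What remains is the sequence of the two bonds at C7. Where is each at its midpoint?

A: For the breaking bond, C7-C3 is half changed at 36% of the stretch of the path in which the bonds change; for the forming one, C7-C4 is half changed at 53% of that stretch.

B: And the verdict?

A: The blind forecast that C7-C3 would change before C7-C4 along the path has the numbers leaning for it: they put C7-C3 ahead, though not by enough on every measure for a firm call.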